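What goes on between the alcohol and the ketone in this step, and how high is its barrier?

Look first at what sits on the reacting atoms in the step as drawn, `[CH3:7][OH:9].C1CC([C:6](C2CC2)=[O:4])C1>>[CH2:7]=[O:9].C1CC([C@H:6](C2CC2)[OH:4])C1`. C6 is the carbonyl carbon, double-bonded to O4, and its two other substituents are a cyclobutyl ring and a cyclopropyl ring. C7 is the methyl carbon of the alcohol: it bears O9 and three hydrogens, one of them H7, and O9 bears H9. The step drawn here, read from left to right, is an uncatalysed transfer of two hydrogens from an alcohol to a carbonyl group.

Compare the two sides of the drawing. H7 goes from C7 to C6, and H9 goes from O9 to O4. So H7-C6 and H9-O4 form, and H7-C7 and O9-H9 break. C7-O9 rises to a double bond and C6-O4 drops to a single bond.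

What might one expect from these structures? The forecaster reasoned that the barrier would be high because H7 would have to leave a carbon with no alkoxide charge to help it. It argued that conjugation with the cyclopropyl ring would make C6 less eager to accept H7. The forecaster thought that the product side would lie uphill and that the transition state should therefore be late. The forecaster expected H9-O4 to change before H7-C6, because a proton shift from oxygen to oxygen should be easy. The forecaster concluded that the path would run in one stage through a single transition state.

Now for the calculation: energies are given in electronic energy at B3LYP-D3(BJ)/def2-SVP in the gas phase, unless something else is named, and a barrier is counted from the complex of the two partners. The charges are IAO charges and the bond orders are of Wiberg's kind, in the IAO basis.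

Where does the transition state lie? The transition state comes at 45% of the stretch of the path in which the bonds change. The atoms to watch are H7 and H9: 45% into the stretch of the path in which the bonds change, the electronic energy at B3LYP-D3(BJ)/def2-SVP in the gas phase stands at 36.2 kcal/mol above the complex of the two partners; H7-C6 is 1.35 Å long (bond order 0.45), H9-O4 is 1.13 Å long (0.51), H7-C7 is 1.34 Å long (0.48), O9-H9 is 1.27 Å long (0.36).

The climb to that point comes out as a 40.5 kcal/mol barrier in electronic energy above the complex of the two partners at ωB97M-V/def2-TZVP//B3LYP-D3(BJ)/def2-SVP in the gas phase. The path's own figure is a 36.2 kcal/mol barrier in electronic energy above the complex of the two partners at B3LYP-D3(BJ)/def2-SVP in the gas phase. On the height, the blind forecast of 48.0 kcal/mol for the barrier in electronic energy above the complex of the two partners at B3LYP-D3(BJ)/def2-SVP in the gas phase lies 11.8 kcal/mol over the calculated value.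

The blind forecast that the transition state would be late does not hold: the four forming and breaking bonds have made 54% of their change in bond order at the transition state, on average: by that measure (under 40% early, over 60% late) it is central; where it lies on the way, in per cent of the stretch, is another measure.

Do H9-O4 and H7-C6 change one after the other? The blind forecast that H9-O4 would change before H7-C6 along the path does not hold: along the path H9-O4 and H7-C6 change together. As for the shape of the path, the forecast that the path would run in one stage holds: along the path the bonds change in one stage.

The bonds to read next are H7-C7 and O9-H9: 96% into the stretch of the path in which the bonds change, the electronic energy at B3LYP-D3(BJ)/def2-SVP in the gas phase stands at 24.1 kcal/mol above the complex of the two partners; H7-C6 is 1.12 Å long (bond order 0.85), H9-O4 is 0.98 Å long (0.78), H7-C7 is 1.82 Å long (0.08), O9-H9 is 1.74 Å long (0.08).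

The point at 96% of that stretch is not the path's end: its energy stands 8.5 kcal/mol above the minimum at the product end of the path. The step carries a reaction energy in electronic energy between the minima at the two ends of the path at B3LYP-D3(BJ)/def2-SVP in the gas phase that comes to 15.6 kcal/mol.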